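`COC(=O)[C:9]1=[C:3](C)[CH2:5][S@:2](=O)[O:1][CH2:6]1>>COC(=O)[C:9]([C:3](C)=[CH2:5])=[CH2:6].O=[S:2]=[O:1]`

`CC(=O)N(C)[C:9]1=[C:3](C)[CH2:5][S@@:2](=O)[O:1][CH2:6]1>>CC(=O)N(C)[C:9]([C:3](C)=[CH2:5])=[CH2:6].O=[S:2]=[O:1]`

As drawn, from left to right, either reaction is a retro-hetero-Diels-Alder loss of sulfur dioxide from a sultine to a diene.

The methoxycarbonyl member and the acetyl(methyl)amino member share one ring and one set of bond changes. Each starts from a six-membered ring of C9, C3, C5, S2, O1 and C6, with a double bond between C3 and C9. C3 carries a methyl group, C5 and C6 are methylene carbons, and S2 bears an exocyclic oxygen besides O1. In both reactions two bonds break, C5-S2 and C6-O1, and the ring opens at both. No bond is drawn between atoms that were unbonded. C3-C9 drops to a single bond, while C5-C3, C9-C6 and O1-S2 each rise to a double bond.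

The one difference lies on C9. In the methoxycarbonyl member, C9 carries the ester group, bound through its carbonyl carbon. In the acetyl(methyl)amino member, it carries a nitrogen bearing a methyl and an acetyl group. C9 is an end of C3-C9 and of C9-C6, and it stands next to C6, an end of a breaking bond. The products are sulfur dioxide, made of S2, O1 and the exocyclic oxygen, and an open-chain diene with C5 and C6 as its methylene ends, the methyl group on C3 and the varied group on C9.

Two barriers that lie 1.0 kcal/mol or less apart count as too close to call; for either member a barrier is the height above the reactant at its lowest located minimum; the energies in both media rest on the geometries optimised in the gas phase; the kind of energy and the level stay the same throughout: electronic energy, at B3LYP-D3(BJ)/def2-SVP. The members are compared by their exo transition states, and the endo ones are left out.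

For the methoxycarbonyl member the barrier in the gas phase is 18.9 kcal/mol, for the acetyl(methyl)amino member it is 25.0 kcal/mol; between the two lies a gap of 6.1 kcal/mol, the methoxycarbonyl member being the lower.

In a conductor-like polarizable continuum model of acetonitrile, the methoxycarbonyl member has a barrier of 20.0 kcal/mol and the acetyl(methyl)amino member one of 24.2 kcal/mol; the gap is 4.2 kcal/mol, and the lower barrier is the methoxycarbonyl member's.

With the change of medium the methoxycarbonyl member's barrier moves by +1.1 kcal/mol and the acetyl(methyl)amino member's by -0.8 kcal/mol; the gap between the two, counted as the acetyl(methyl)amino member's barrier less the methoxycarbonyl member's, changes from +6.1 kcal/mol to +4.2 kcal/mol, by 1.9 kcal/mol.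

Over 289 counted pairs, made of 249 reactions of this class, a barrier's move has a median size of 0.5 kcal/mol, a gap's move one of 0.4 kcal/mol, and eight of ten gaps move by no more than 0.9 kcal/mol; of the 148 pairs whose gap is called in the gas phase, the order in the conductor-like model of acetonitrile is the same in 124, the reverse in none and too close to call in 24; this pair is one of those counted.

Where a further pair of the class comes in, the estimate of the gap in the conductor-like model of acetonitrile is the gap in the gas phase, to within 0.9 kcal/mol in eight cases of ten; the barriers themselves move somewhat further: 0.5 kcal/mol in the median against 0.4 kcal/mol, less than twice as far; none of these numbers says how accurate the continuum model is.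

For this pair the gap's move is 1.9 kcal/mol: beyond the 0.9 kcal/mol that covers eight cases of ten; and the order stands: the lower barrier is the methoxycarbonyl member's in the gas phase and in the conductor-like model of acetonitrile.

How often such an estimate holds was counted on some computed cases of the class; for further cases it may hold less often.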